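`C[S:1][O:2][C@@H:5](Cc1ccccc1)[C:4]#[CH:8]`

Bond C8-S1 has to be made and bond C5-O2 has to be broken in this reaction: `C[S:1][O:2][C@@H:5](Cc1ccccc1)[C:4]#[CH:8]>>C[S@@:1]([CH:8]=[C:4]=[CH:5]Cc1ccccc1)=[O:2]`. As drawn, from left to right, this step is a [2,3]-sigmatropic rearrangement of a propargylic sulfenate to an allenyl sulfoxide. On the reactant side, S1 bears a methyl group and is singly bonded to O2, and O2 is bonded in turn to C5. C5 is a stereocentre: besides O2, it carries one hydrogen, a benzyl group and the alkyne carbon C4. C4 is triply bonded to the terminal carbon C8, which bears one hydrogen. On the product side, the molecule is a sulfoxide whose sulfur atom S1 is the drawn stereocentre; its three bonded partners are the methyl carbon, O2 and C8. The new bond C8-S1 joins sulfur to one end of an allene, and the benzyl group stands on the other end, C5, beside its hydrogen. The chain C8, C4, C5 is the allene unit, with C4 as its central carbon. C4-C5, a single bond in the reactant, rises to a double bond. C8-C4 is drawn as a double bond in the product and as a triple bond in the reactant. O2-S1 rises to a double bond, and O2 has no bond to carbon in the product. All energies are electronic energies in the gas phase; reaction energies are differences between the reactant and the product, each at its lowest located minimum; the geometries come from B3LYP-D3(BJ)/def2-SVP and stay the same at both levels. At M06-2X/def2-TZVP this step's reaction energy is -0.5 kcal/mol; at ωB97M-V/def2-TZVP it is -2.7 kcal/mol; that is a shift of -2.2 kcal/mol. Within the class, over 138 counted steps, the shift has its median at -2.6 kcal/mol; -3.4 kcal/mol to -1.9 kcal/mol holds eight of ten; among those counted, this step lies inside that span. With a further step of this class in hand, the estimate of the reaction energy at ωB97M-V/def2-TZVP is the value at M06-2X/def2-TZVP less 2.6 kcal/mol, give or take 0.8 kcal/mol, as far as that span reaches from the median; such a margin covers the move from one level to the other and says nothing of the error left at the second. Applied to this step, the rule turns -0.5 kcal/mol into -3.1 kcal/mol (less 2.6 kcal/mol); the value computed at ωB97M-V/def2-TZVP is -2.7 kcal/mol; the difference, 0.4 kcal/mol, is inside the margin; taken over unchanged, the value at M06-2X/def2-TZVP would lie 2.2 kcal/mol from the one at ωB97M-V/def2-TZVP.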